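`[CH:1]#[N+:5][CH2-:9].CCOC(=O)[C:8]#[CH:2]`

Two bonds have to be made, C1-C8 and C9-C2, and no bond has to be broken outright: `[CH:1]#[N+:5][CH2-:9].CCOC(=O)[C:8]#[CH:2]>>CCOC(=O)[C:8]1=[CH:2][CH2:9][N:5]=[CH:1]1`. In `[CH:1]#[N+:5][CH2-:9]` the chain runs from C1, which carries one hydrogen and a triple bond to N5, through the positively charged N5 to C9, a methylene end with the formal negative charge. In `[CH:2]#[C:8]C(=O)OCC` the triple bond C8-C2 has the ester group on C8 and a hydrogen on C2. C1 and C9 are the two termini of the three-atom unit, and C8 and C2 are the two alkyne atoms that receive them.

The product `CCOC(=O)[C:8]1=[CH:2][CH2:9][N:5]=[CH:1]1` holds a five-membered ring. Walking round it gives C8, C2, C9, N5, C1 and back to C8. The drawing pairs C1 with the ester-bearing C8, and C9 with the hydrogen-bearing C2. C8-C2 and C1-N5 are drawn there as double bonds, N5-C9 is drawn single on both sides, and N5 carries no formal charge on the right.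

The step drawn here, read from left to right, is a 1,3-dipolar cycloaddition of a nitrile ylide to an alkyne.

Three matters remain open: the place of the transition state on the path, its height, and the progress of the two new bonds there. Two conventions come first. For all that comes, unless the sentence names something else, read every energy as electronic energy at B3LYP-D3(BJ)/def2-SVP in the gas phase and every barrier as measured from the complex of the two partners. In the same way, by bond order is meant the Wiberg bond order in the IAO basis, by charge the IAO charge.

The bonds to watch are C1-C8 and C9-C2. Where does the transition state lie? The transition state is reached at 25% of the stretch of the path in which the bonds change. The distances to read there belong to C1-C8 and C9-C2. In the calculation, once 25% of the stretch of the path in which the bonds change lies behind, the electronic energy at B3LYP-D3(BJ)/def2-SVP in the gas phase has come to 6.2 kcal/mol above the complex of the two partners; C1-C8 measures 2.53 Å (bond order 0.16), C9-C2 measures 2.39 Å (0.23).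

How high is the barrier on this path? The calculation arrives at a barrier that comes to 6.2 kcal/mol in electronic energy above the complex of the two partners at B3LYP-D3(BJ)/def2-SVP in the gas phase. Beside it stands a barrier that comes to 7.3 kcal/mol in electronic energy above the complex of the two partners at ωB97M-V/def2-TZVP//B3LYP-D3(BJ)/def2-SVP in the gas phase.

How far have the two forming bonds come at the transition state? The two forming bonds have made 18% of their change in bond order at the transition state, on average: by that measure (under 40% early, over 60% late) it is early; where it lies on the way, in per cent of the stretch, is another measure.

The path runs in one stage. Where do C1, C8, C9 and C2 stand past the transition state? Once 73% of the stretch of the path in which the bonds change lies behind, the electronic energy at B3LYP-D3(BJ)/def2-SVP in the gas phase has come to 37.8 kcal/mol below the complex of the two partners; C1-C8 measures 1.98 Å (bond order 0.72), C9-C2 measures 1.77 Å (0.88).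

From the point at 73% of that stretch the energy has 56.5 kcal/mol yet to fall to the minimum at the product end of the path. The step as a whole carries a -94.3 kcal/mol reaction energy in electronic energy between the minima at the two ends of the path at B3LYP-D3(BJ)/def2-SVP in the gas phase.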